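`CC[C:6](/[CH:9]=[N:3]/c1cccc(C#N)c1)=[N+:1]=[N-:5]`

N3-N5 is the one bond to be made, and no bond is to be broken, in `CC[C:6](/[CH:9]=[N:3]/c1cccc(C#N)c1)=[N+:1]=[N-:5]>>CC[c:6]1[cH:9][n:3](-c2cccc(C#N)c2)[n:5][n:1]1`. The step drawn here, read from left to right, is a ring closure of an alpha-diazoimine to a 1,2,3-triazole.

What does the reactant carry at its reacting atoms? C6 bears an ethyl group and is joined by a single bond to C9. C6 is also double-bonded to N1, and N1 is double-bonded to N5, the terminal nitrogen of the diazo group. N1 has a formal positive charge and N5 a formal negative charge. C9 bears one hydrogen and is double-bonded to N3, the imine nitrogen. N3 bears a phenyl ring, and that ring has a cyano group meta to N3.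

Where do the two atoms of the new bond stand in the reactant? N5 and N3 are the two ends of an open chain of five atoms, which runs N5, N1, C6, C9, N3.

What happens to the bonds along that chain? N3-C9 drops to a single bond. C9-C6 rises to a double bond, and C6-N1 drops to a single bond.

What is new in the product? N3-N5 closes a five-membered triazole ring. N3 now has three ring or aryl bonds and bears the cyanophenyl group in the ring, while N1 and N5 bear no substituent and no formal charge.

In this class one molecule passes through the saddle point; level, geometries and harmonic frequencies: B3LYP-D3(BJ)/def2-SVP, gas phase; both barriers count from the minimum at the reactant end of the path. A barrier with zero-point energy is the electronic barrier plus the change in the energy that vibrations retain at absolute zero. A barrier of 7.0 kcal/mol with zero-point energy stands beside this step's electronic barrier of 7.3 kcal/mol: the correction is -0.3 kcal/mol. Among 39 steps of this class the correction runs from -0.3 kcal/mol to -0.1 kcal/mol in four cases of five, with -0.2 kcal/mol as its median; the step told here lies at the lower end of that range. Taking 0.2 kcal/mol off the electronic barrier of each of these steps gave the one with zero-point energy to within 0.1 kcal/mol in at least four cases in five: the margin to keep. Here: 7.1 kcal/mol with the median correction, 7.0 kcal/mol by the calculation: 0.1 kcal/mol apart, inside the margin.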